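Look at the step on the board with me: `C[C:1]#[N+:5][N-:6]c1ccccc1.CCO[C:7]#[CH:8]>>CCO[c:7]1[c:1](C)[n:5][n:6](-c2ccccc2)[cH:8]1`. What sits on the reacting atoms? C1 carries a methyl group, N6 carries a phenyl ring, and N5 stands between them, bonded to both. On the other partner, C7 carries the ethoxy group and C8 carries one hydrogen. The step drawn here, read from left to right, is a 1,3-dipolar cycloaddition of a nitrile imine to an alkyne. Which bonds are new? Two bonds form, C1-C7 and N6-C8. The product is a ring of five atoms, C1, N5, N6, C8 and C7, with the methyl group, the ethoxy group and the phenyl ring all on that ring.

The saddle point and the minima on both sides were optimised at B3LYP-D3(BJ)/def2-SVP, and every other level you meet today is a single point on those structures. What, then, is the height of the barrier? And how far does that number differ from level to level? The level here is B3LYP-D3(BJ)/def2-SVP in the gas phase and the kind of energy electronic energy, save where another is named; a barrier is measured from the complex of the two partners.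

Begin with the level of the structures themselves, where the calculation finds a 9.7 kcal/mol barrier above the complex of the two partners, in electronic energy at B3LYP-D3(BJ)/def2-SVP in the gas phase. A single point on those structures brings a 9.7 kcal/mol barrier above the complex of the two partners, in electronic energy at B3LYP/6-31G(d)//B3LYP-D3(BJ)/def2-SVP in the gas phase. The next one yields a 10.4 kcal/mol barrier above the complex of the two partners, in electronic energy at B3LYP-D3(BJ)/def2-TZVP//B3LYP-D3(BJ)/def2-SVP in the gas phase. What about the remaining two levels? One of them comes out with a 12.3 kcal/mol barrier above the complex of the two partners, in electronic energy at M06-2X/6-311+G(d,p)//B3LYP-D3(BJ)/def2-SVP in the gas phase. The other has a 13.2 kcal/mol barrier above the complex of the two partners, in electronic energy at M06-2X/def2-TZVP//B3LYP-D3(BJ)/def2-SVP in the gas phase.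

Now look at the whole path, from one end to the other. Where the structures were optimised, you read a reaction energy of -104.4 kcal/mol between the minima at the two ends of the path, in electronic energy at B3LYP-D3(BJ)/def2-SVP in the gas phase. The single points, in the same order, start with a reaction energy of -103.5 kcal/mol between the minima at the two ends of the path, in electronic energy at B3LYP/6-31G(d)//B3LYP-D3(BJ)/def2-SVP in the gas phase. Next stands a reaction energy of -98.1 kcal/mol between the minima at the two ends of the path, in electronic energy at B3LYP-D3(BJ)/def2-TZVP//B3LYP-D3(BJ)/def2-SVP in the gas phase. Then you have a reaction energy of -103.6 kcal/mol between the minima at the two ends of the path, in electronic energy at M06-2X/6-311+G(d,p)//B3LYP-D3(BJ)/def2-SVP in the gas phase. The series closes with a reaction energy of -103.0 kcal/mol between the minima at the two ends of the path, in electronic energy at M06-2X/def2-TZVP//B3LYP-D3(BJ)/def2-SVP in the gas phase.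

Back to the barrier: how large is each shift against the level of the structures? Keep the same order. To begin with, from B3LYP-D3(BJ)/def2-SVP to B3LYP/6-31G(d)//B3LYP-D3(BJ)/def2-SVP the barrier, counted from the complex of the two partners, moves by 0.0 kcal/mol, which counts as about the same; both barriers are in electronic energy in the gas phase. Next, from B3LYP-D3(BJ)/def2-SVP to B3LYP-D3(BJ)/def2-TZVP//B3LYP-D3(BJ)/def2-SVP the barrier, counted from the complex of the two partners, moves by 0.7 kcal/mol, which counts as about the same; both barriers are in electronic energy in the gas phase. Then, from B3LYP-D3(BJ)/def2-SVP to M06-2X/6-311+G(d,p)//B3LYP-D3(BJ)/def2-SVP the barrier, counted from the complex of the two partners, rises by 2.6 kcal/mol; both barriers are in electronic energy in the gas phase. Finally, from B3LYP-D3(BJ)/def2-SVP to M06-2X/def2-TZVP//B3LYP-D3(BJ)/def2-SVP the barrier, counted from the complex of the two partners, rises by 3.5 kcal/mol; both barriers are in electronic energy in the gas phase.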